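Start with the ring as drawn, `C[C:6]1(O)C[C:1](N)=[C:9](O)[C:4]1=[O:5]`. It is a five-membered carbocycle. C6 carries a methyl group and a hydroxyl group and is bonded to the ketone carbon C4, whose oxygen is O5. On the other side of C4 sits C9, which bears a hydroxyl group and is double-bonded to C1, the carbon with the amino group. An unlabelled methylene links C1 and C6.

The product is `C[C:6]1(O)C[C:1]1(N)[C:9](O)=[C:4]=[O:5]`. To get there, C6-C4 breaks and C6-C1 forms, so C6, the methylene and C1 end up in a three-membered ring. C9-C1 drops to a single bond and C4-C9 rises to a double bond, which leaves C4 doubly bonded on both sides, to C9 and to O5, in a chain hanging off C1. In effect C6 walks from C4 across to C1. At the saddle point four of the five labelled atoms form a ring, and one of the changing bonds lies outside it.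

The saddle point and the minima on either side of it were optimised at B3LYP-D3(BJ)/def2-SVP; the other levels are single points on those structures. How high is the barrier for this shift of C6? What number does each of the other levels put on it? And what does the dispersion term contribute?

One convention to begin with: what follows is electronic energy at B3LYP-D3(BJ)/def2-SVP in the gas phase wherever nothing else is named, with each barrier counted from the minimum at the reactant end of the path.

For the barriers, keeping the structures of the saddle point and of the minima on both sides as B3LYP-D3(BJ)/def2-SVP gave them, the barrier in electronic energy above the minimum at the reactant end of the path in the gas phase is 80.5 kcal/mol at B3LYP-D3(BJ)/def2-SVP, 80.8 kcal/mol at B3LYP/def2-SVP, 83.6 kcal/mol at M06-2X/def2-TZVP and 85.4 kcal/mol at ωB97M-V/def2-TZVP.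

The reaction energies are next. At the geometry's own level the step has a reaction energy of 59.2 kcal/mol in electronic energy between the minima at the two ends of the path at B3LYP-D3(BJ)/def2-SVP in the gas phase. Leaving the dispersion term out gives a reaction energy of 58.8 kcal/mol in electronic energy between the minima at the two ends of the path at B3LYP/def2-SVP//B3LYP-D3(BJ)/def2-SVP in the gas phase. The next level yields a reaction energy of 56.9 kcal/mol in electronic energy between the minima at the two ends of the path at M06-2X/def2-TZVP//B3LYP-D3(BJ)/def2-SVP in the gas phase. The remaining one yields a reaction energy of 58.9 kcal/mol in electronic energy between the minima at the two ends of the path at ωB97M-V/def2-TZVP//B3LYP-D3(BJ)/def2-SVP in the gas phase.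

Now the shifts in the barrier. On the dispersion question, at B3LYP-D3(BJ)/def2-SVP, in electronic energy, the D3(BJ) dispersion term moves the barrier, counted from the minimum at the reactant end of the path, by 0.2 kcal/mol, which counts as about the same. Then, set against B3LYP-D3(BJ)/def2-SVP, M06-2X/def2-TZVP//B3LYP-D3(BJ)/def2-SVP raises the barrier, counted from the minimum at the reactant end of the path, by 3.1 kcal/mol, both in electronic energy in the gas phase. Finally, set against B3LYP-D3(BJ)/def2-SVP, ωB97M-V/def2-TZVP//B3LYP-D3(BJ)/def2-SVP raises the barrier, counted from the minimum at the reactant end of the path, by 4.8 kcal/mol, both in electronic energy in the gas phase.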